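`C[Si:8](C)(C)[C@H:3]1[CH:5]=[CH:9][CH:2]=[C:1]1c1ccco1>>C[Si:8](C)(C)[C@@H:5]1[CH:3]=[C:1](c2ccco2)[CH:2]=[CH:9]1`

`C[Si:8](C)(C)[C@H:3]1[CH:5]=[CH:9][CH:2]=[C:1]1[N+](=O)[O-]>>C[Si:8](C)(C)[C@@H:5]1[CH:3]=[C:1]([N+](=O)[O-])[CH:2]=[CH:9]1`

As drawn, from left to right, either reaction is a [1,5]-sigmatropic shift of a silyl group around a cyclopentadiene ring.

The 2-furyl member and the nitro member share one frame: a five-membered carbon ring with a trimethylsilyl group on its one saturated carbon, C3, which also carries a hydrogen. In each reactant, C3 is bonded to C5 and C1, and the ring runs on from C5 through C9 and C2 back to C1, with double bonds drawn at C5-C9 and C2-C1. In both reactions, the Si8-C5 bond forms and the Si8-C3 bond breaks. In the ring, C3-C1 rises to a double bond, and C9-C2 rises to a double bond. C5-C9 drops to a single bond, and C2-C1 drops to a single bond. One group differs, and it sits on C1. The 2-furyl member has a furan ring there, attached through the carbon next to the ring oxygen; the nitro member has a nitro group, attached through its nitrogen. C1 is directly bonded to C3, the atom that gives up silicon, and C3 separates it from C5, the atom that takes silicon up. Each product is again a cyclopentadiene, with silicon and a hydrogen on C5, and with C3 standing between C5 and the substituted carbon C1.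

The numbers compared are barriers at B3LYP-D3(BJ)/def2-SVP in the gas phase; each structure is optimised at B3LYP-D3(BJ)/def2-SVP, and the harmonic frequencies are computed on it at the same level; a barrier means, for both members, the height above the reactant at its lowest located minimum; two barriers that lie 1.0 kcal/mol or less apart count as too close to call; 298.15 K and 1 atm, ideal gas, are the conditions of the free energies.

The 2-furyl member's barrier stands at 15.4 kcal/mol and the nitro member's at 13.6 kcal/mol in electronic energy; the gap is 1.8 kcal/mol, and the lower barrier is the nitro member's.

The 2-furyl member comes to a barrier of 16.0 kcal/mol in free energy, the nitro member to one of 13.8 kcal/mol; the nitro member's is the lower by 2.2 kcal/mol.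

The change from electronic energy to free energy moves the 2-furyl member's barrier by +0.6 kcal/mol and the nitro member's by +0.2 kcal/mol; the gap between the two, counted as the nitro member's barrier less the 2-furyl member's, changes from -1.8 kcal/mol to -2.2 kcal/mol, by 0.4 kcal/mol.

Across 132 counted pairs of 107 reactions in this class, the sizes of the moves have these medians: 0.5 kcal/mol for a barrier, 0.3 kcal/mol for a gap; for eight of ten gaps the move is 0.6 kcal/mol or less; among the 98 pairs with a called gap in electronic energy the order is the same in free energy for 93, the other way round for none and too close to call for 5; this pair is one of those counted.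

Should a further pair of this class come up, the gap in electronic energy stands for the gap in free energy, give or take 0.6 kcal/mol in eight cases of ten; the barriers themselves move somewhat further: 0.5 kcal/mol in the median against 0.3 kcal/mol, less than twice as far; these numbers leave aside how near the harmonic treatment comes to the truth.

This pair's own move of the gap, 0.4 kcal/mol, lies within the 0.6 kcal/mol that covers eight cases of ten; and the order stands: the lower barrier is the nitro member's in electronic energy and in free energy.

How often such an estimate holds was counted on some computed cases of the class; for further cases it may hold less often.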